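At the reactant end of the path no bond has started to change, and the whole step is drawn as `COC(=O)[C:3]1=[C:6]([N+](=O)[O-])[C@H:2]2O[C@@H:1]1[CH:8]=[CH:4]2>>COC(=O)[C:3]#[C:6][N+](=O)[O-].o1[cH:2][cH:4][cH:8][cH:1]1`. As drawn, from left to right, this step is a retro-Diels-Alder loss of an alkyne from a 7-oxanorbornadiene to a furan.

Reading that left-hand structure as a synthetic chemist, I start with the skeleton, while every bond still stands as drawn. An oxygen bridges C1 and C2, and each of these two bridgehead carbons carries one hydrogen. Two arms of two carbons each also link the bridgeheads. One arm runs from C1 through C8 and C4 to C2; C8 and C4 are joined by a double bond, and each carries one hydrogen. The other arm runs from C1 through C3 and C6 to C2; C3 and C6 are also joined by a double bond, but neither carries a hydrogen. The two arms make a six-membered carbon ring of C1, C3, C6, C2, C4 and C8. The oxygen closes a five-membered ring with C1, C8, C4 and C2.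

The substituents all sit on the second arm. C3 bears the methyl ester group, attached through its carbonyl carbon, and is bonded to the bridgehead C1. C6 bears the nitro group, attached through nitrogen, and is bonded to the bridgehead C2.

Now for what has to happen between the two ends. Two bonds break, C2-C6 and C1-C3, and this releases the substituted arm from the bicycle. No new bond between separate atoms forms. C3-C6 rises to a triple bond, which gives an alkyne with the methyl ester group on C3 and the nitro group on C6. In the other piece, C2-C4 rises to a double bond, C8-C1 rises to a double bond, and C4-C8 drops to a single bond. The five-membered ring stays intact and becomes furan, with the bridging oxygen as its ring oxygen and a hydrogen on each of C1, C2, C4 and C8. The furan carries no substituent, as both groups leave on the alkyne. One molecule goes in and two come out.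

Energies are electronic, at B3LYP-D3(BJ)/def2-SVP in the gas phase, counted from the minimum at the reactant end of the path; how far a bond has come means the share made of its change in Wiberg bond order between the path's two ends. The step has a barrier of 34.6 kcal/mol and a reaction energy of +23.4 kcal/mol. The saddle point in numbers: C2-C6 1.91 Å (bond order 0.48) and C1-C3 2.78 Å (bond order 0.14). At the saddle point the two breaking bonds have come 68% of their way on the mean; its class, 90 steps computed alike, has a median of 60%, with eight of ten from 59% to 62%: this step lies over the upper end of that span. Of these steps the half with a reaction energy of +11.2 kcal/mol or under has its saddle points at a median of 60%, the other half at 61%: in this class the two halves do not part clearly; this step is of the more uphill half. Taken class by class, 87 classes computed alike: the classes' saddle points lie at a median of 27% in the third with the most downhill median reaction energies (-107.9 kcal/mol to -31.5 kcal/mol), 39% in the middle third, 51% in the third at the uphill end (-9.5 kcal/mol to +39.7 kcal/mol); this step's class, at +11.2 kcal/mol, belongs to the last third; for related steps textbooks know this direction, the more downhill the earlier the saddle point, as the Hammond postulate. On the same geometries the more reliable ωB97M-V/def2-TZVP gives this step a barrier of 43.4 kcal/mol and a reaction energy of +29.1 kcal/mol. At ωB97M-V/def2-TZVP the median reaction energy for this step's class would be about +14 kcal/mol in place of +11.2 kcal/mol.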